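`C[C:1](C)=[N+:3](C1CC1)[BH3-:9]>>C[CH:1](C)[N:3](C1CC1)[BH2:9]`

`C[C:1](C)=[N+:3](C(F)(F)F)[BH3-:9]>>C[CH:1](C)[N:3](C(F)(F)F)[BH2:9]`

The two reactions drawn here belong to one class: read from left to right, each is a hydride shift from boron to carbon in the Lewis adduct of a borane and an imine.

What stays the same in the cyclopropyl member and the trifluoromethyl member is the reacting core. Each reactant has an imine carbon, C1, that carries two methyl groups and is doubly bonded to N3, and N3 is bonded to B9 of a borane unit holding three hydrogens, H9 among them. As drawn, N3 bears the positive formal charge and B9 the negative one. In both reactions, in the same step, the H9-C1 bond forms, the B9-H9 bond breaks and C1-N3 drops to a single bond. The one change lies in the group on N3: a cyclopropyl ring in the cyclopropyl member, a trifluoromethyl group in the trifluoromethyl member. N3 is bonded to both C1 and B9 and keeps its three neighbours, so the group stands next to the atoms that gain or lose a bond. Each product is a neutral molecule in which N3 carries an isopropyl group, that same varied group and a boron unit with two hydrogens.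

Gaps of 1.0 kcal/mol or less are left uncalled; no structure is optimised anew for the other kind of energy: geometries and harmonic frequencies are those of B3LYP-D3(BJ)/def2-SVP; a barrier means, for both members, the height above the reactant at its lowest located minimum; the level and the medium stay the same throughout: B3LYP-D3(BJ)/def2-SVP, in the gas phase; the zero-point-corrected energy is the electronic energy plus the zero-point energy of the harmonic vibrations.

The cyclopropyl member comes to a barrier of 25.4 kcal/mol in electronic energy, the trifluoromethyl member to one of 17.0 kcal/mol: the two lie 8.4 kcal/mol apart, and the trifluoromethyl member has the lower barrier.

In the zero-point-corrected energy one finds a barrier of 24.3 kcal/mol for the cyclopropyl member and of 16.1 kcal/mol for the trifluoromethyl member: the two lie 8.2 kcal/mol apart, and the trifluoromethyl member has the lower barrier.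

With the change of the kind of energy the cyclopropyl member's barrier moves by -1.1 kcal/mol and the trifluoromethyl member's by -0.9 kcal/mol; the gap between the two, counted as the trifluoromethyl member's barrier less the cyclopropyl member's, changes from -8.4 kcal/mol to -8.2 kcal/mol, by 0.2 kcal/mol.

Taking the counted pairs of the class together, 115 pairs of 80 reactions, the median size of a barrier's move is 1.3 kcal/mol, that of a gap's move 0.3 kcal/mol; 0.4 kcal/mol or less is the move of eight gaps in ten; among the 75 pairs with a called gap in electronic energy the order is the same in the zero-point-corrected energy for 72, the other way round for none and too close to call for 3; the count takes in this pair too.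

As for a further pair of this class, what the gap is in electronic energy serves as the estimate in the zero-point-corrected energy, and eight of ten stay within 0.4 kcal/mol of that; against a gap's 0.3 kcal/mol, a barrier's own median move is 1.3 kcal/mol: twice as much or more; how true the harmonic treatment is lies outside these numbers.

With 0.2 kcal/mol, the move of this pair's gap lies within the allowance of 0.4 kcal/mol; the trifluoromethyl member has the lower barrier in electronic energy and in the zero-point-corrected energy alike: the order holds.

How often such an estimate holds was counted on some computed cases of the class; for further cases it may hold less often.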